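What has to be made and broken in `C/[C:9](=[CH:8]/[C:2](c1cccc(F)c1)=[O:1])[O:4][CH:6]=O>>C[C:9](/[CH:8]=[C:2](/c1cccc(F)c1)[O:1][CH:6]=O)=[O:4]`, and how high is the barrier of that step?

O1-C6 forms and O4-C6 breaks: C6 is bonded to O4 on the left and to O1 on the right.

As drawn, from left to right, this step is a 1,5-shift of an acyl group between the two oxygens of an enol ester of a 1,3-dicarbonyl compound.

Start with the left side, atom by atom. C9 bears a methyl group, O4 and a double bond to C8. C8 bears one hydrogen and links C9 to C2. C2 is a ketone carbon: it bears the meta-fluorophenyl group and a double bond to O1. O4 joins C9 to C6, and C6 bears one hydrogen and a double bond to an unlabelled oxygen, so the group on O4 is a formyl group. The atoms O1, C2, C8, C9 and O4 make up a chain of five atoms, and the formyl group stands on one end of that chain. As drawn, O4 and C2 stand on the same side of the C8-C9 double bond.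

Four bonds of the chain change their order. C2-C8 rises to a double bond. C9-O4 rises to a double bond. O1-C2 drops to a single bond. C8-C9 drops to a single bond.

Both sides are neutral and hold the same atoms, so the product is an isomer of the reactant. The fluorine stands meta to the ring carbon bonded to C2, and no bond of that ring changes.

What is new on the right is a ketone at C9 and an enol ester at C2. C9 now bears the methyl group, C8 and a double bond to O4. C2 now bears O1, the meta-fluorophenyl group and a double bond to C8, and O1 bears the formyl group. As drawn, O1 and C9 stand on the same side of the C2-C8 double bond.

Counted from the reactant at its lowest located minimum; in this class one molecule passes through the saddle point; all at B3LYP-D3(BJ)/def2-SVP, geometries and harmonic frequencies too, as an ideal gas at 298.15 K and 1 atm. Added here are the changes in zero-point energy and thermal enthalpy and the entropy term, which is minus the temperature times the change in entropy. In electronic energy 10.4 kcal/mol, in free energy 11.3 kcal/mol: this reaction's correction comes to +0.9 kcal/mol. By itself the entropy term is +1.8 kcal/mol: on one molecule's way to the saddle point, translation and nearly all rotation stay as they were. 213 reactions counted for the class: a median correction of +0.7 kcal/mol, four in five between -0.2 kcal/mol and +1.6 kcal/mol; here it lies inside that range. Among these reactions a correction of +0.7 kcal/mol brought the electronic barrier to the one in free energy, within a margin of 0.9 kcal/mol, in at least four cases in five. Here: 11.1 kcal/mol by the sum, 11.3 kcal/mol by the calculation: 0.2 kcal/mol apart, inside the margin.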